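Question: for the shift of the hydroperoxy group in `C/C(O)=C(\C)C(=O)OO` that gives `CC(=C=O)C(C)(O)OO`, how high is the barrier, and how does the number move when the same stationary points are evaluated at other levels of theory?

Answer. Start from the structures as drawn, `C/[C:5](O)=[C:2](\C)[C:6](=[O:8])[O:7]O>>C[C:5](O)([O:7]O)[C:2](C)=[C:6]=[O:8]`. C5 carries a methyl group and a hydroxy group and is double-bonded to C2. C2 carries a methyl group and the carbonyl carbon C6. C6 is double-bonded to O8 and single-bonded to O7, and O7 bears a further hydroxy group, so the reactant is a peroxy acid with an enol next to it. In the product O7 sits on C5 with its hydroxy group still attached. The bond C5-O7 forms and the bond C6-O7 breaks. The bond C5-C2 drops to a single bond and the bond C6-C2 rises to a double bond, which leaves C6 doubly bonded to both C2 and O8. At the saddle point the reacting atoms C5, C2, C6 and O7 form a ring of four atoms.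

What does it cost to pass through this ring? A convention for the energies is needed at this point: barriers are counted from the minimum at the reactant end of the path; unless something else is named they are given in electronic energy, in the gas phase, at B3LYP-D3(BJ)/def2-SVP. For the climb the calculation gives a barrier of 47.9 kcal/mol in electronic energy above the minimum at the reactant end of the path at B3LYP-D3(BJ)/def2-SVP in the gas phase. For the energy of the product relative to the reactant it gives a reaction energy of 22.1 kcal/mol in electronic energy between the minima at the two ends of the path at B3LYP-D3(BJ)/def2-SVP in the gas phase.

What remains of these values when the functional is kept and its dispersion term is left out? The calculation then gives a barrier of 48.4 kcal/mol in electronic energy above the minimum at the reactant end of the path at B3LYP/def2-SVP//B3LYP-D3(BJ)/def2-SVP in the gas phase, and going from B3LYP-D3(BJ)/def2-SVP to B3LYP/def2-SVP//B3LYP-D3(BJ)/def2-SVP, in electronic energy in the gas phase, moves the barrier, counted from the minimum at the reactant end of the path, by 0.4 kcal/mol, which counts as about the same. The accompanying value for the products is a reaction energy of 22.9 kcal/mol in electronic energy between the minima at the two ends of the path at B3LYP/def2-SVP//B3LYP-D3(BJ)/def2-SVP in the gas phase.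

What does the other functional, with its own basis set, give? The calculation yields a barrier of 51.6 kcal/mol in electronic energy above the minimum at the reactant end of the path at M06-2X/def2-TZVP//B3LYP-D3(BJ)/def2-SVP in the gas phase, together with a reaction energy of 19.2 kcal/mol in electronic energy between the minima at the two ends of the path at M06-2X/def2-TZVP//B3LYP-D3(BJ)/def2-SVP in the gas phase. Against the level of the geometry, going from B3LYP-D3(BJ)/def2-SVP to M06-2X/def2-TZVP//B3LYP-D3(BJ)/def2-SVP, in electronic energy in the gas phase, raises the barrier, counted from the minimum at the reactant end of the path, by 3.6 kcal/mol.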